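Two molecules of acetamidine are the partners here, each with a methyl group and an amino group on the carbon of a carbon-nitrogen double bond: `[H]/N=[C:8](/C)[NH2:1].[H]/[N:9]=[C:2](/C)N>>[H]/N=[C:8](/C)[C:2](C)(N)[NH:9][NH2:1]`. What changes in this step is this: a carbon-carbon bond forms, a nitrogen-nitrogen bond forms, a carbon-nitrogen bond breaks and a carbon-nitrogen double bond becomes a single bond; the class of this step holds steps that start from two molecules, taken from a public data set and computed anew, that share one pattern of such changes with it. The sorting looks at the changing bonds and at which of them share an atom, at nothing beyond in the molecules; the members hold up to 10 non-hydrogen atoms.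

In one molecule the reacting carbon is C8, and the reacting nitrogen is its amino nitrogen N1, which bears two hydrogens. C8 also carries a methyl group and a double bond to an imine nitrogen with one hydrogen; that nitrogen has no label. In the other molecule the reacting carbon is C2, and the reacting nitrogen is the imine nitrogen N9, which bears one hydrogen. C2 also carries a methyl group and an amino group. C2-C8 forms between the two carbons that bear the methyl groups. N9-N1 forms between the imine nitrogen of one molecule and the amino nitrogen of the other. C8-N1 breaks, and C2-N9 drops to a single bond. At the saddle point C2, C8, N1 and N9 make a ring of four atoms. In the product C8 bears C2 where N1 stood, C2 has four single bonds, to its methyl group, its amino group, C8 and N9, and N9 bears one hydrogen and the amino group of N1.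

On geometries from B3LYP-D3(BJ)/def2-SVP throughout: electronic energies in the gas phase, with barriers from the separated molecules. From M06-2X/def2-TZVP to ωB97M-V/def2-TZVP this step's barrier goes from 95.2 kcal/mol to 93.6 kcal/mol: by -1.6 kcal/mol. Its class, 44 steps computed alike, has a median of -1.7 kcal/mol for that change, with eight of ten from -2.5 kcal/mol to -0.9 kcal/mol: this step lies inside that span. In eight of ten or more of these steps the class's median, added to the barrier at M06-2X/def2-TZVP, gave the barrier at ωB97M-V/def2-TZVP to within 0.8 kcal/mol: on a next step of the class computed alike allow for that much. If nothing is added, this step's barrier at M06-2X/def2-TZVP is 1.6 kcal/mol off the one at ωB97M-V/def2-TZVP; the sum with the median, 93.5 kcal/mol, is 0.1 kcal/mol off, within the allowance. This step is one of the 44 steps counted.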